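In the reaction as drawn, `N#Cc1cccc(/[N:6]=[CH:3]/[C:7]2=[C:5]([CH3:8])CCC2)c1>>N#Cc1cccc([NH:6]/[CH:3]=[C:7]2/CCC[C:5]2=[CH2:8])c1`, a five-membered carbon ring carries both the methyl group and the imine side chain on neighbouring carbons of its one double bond. C5 bears the methyl carbon C8, and C7 bears the imine carbon C3. C3 has one hydrogen of its own and a double bond to N6, and N6 carries a benzene ring with a cyano group meta to it. An unbroken chain thus links the two reacting ends: C8, C5, C7, C3, N6. H8 starts on C8 and ends on N6.

The step drawn here, read from left to right, is a [1,5] sigmatropic shift of hydrogen from a methyl group, cis to the imine carbon and facing the lone pair of nitrogen, to the nitrogen of a 1-azadiene, giving a dienamine.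

One bond forms and one breaks: H8-N6 forms and H8-C8 breaks. Along the chain the drawing changes as well. C8-C5 rises to a double bond, and so does C7-C3, while C5-C7 drops to a single bond, and so does C3-N6. In the product, N6 holds the former H8, the benzene ring and C3, and C8 is a methylene end on C5.

The saddle point and the minima on both sides were optimised at B3LYP-D3(BJ)/def2-SVP; each other level here is a single point on those geometries. How high does the saddle point stand above the reactant, and how far does that number differ from level to level? What separates product from reactant at each level?

What follows is electronic energy at B3LYP-D3(BJ)/def2-SVP in the gas phase, with each barrier counted from the reactant at its lowest located minimum, wherever nothing else is named.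

The shifts come one level at a time. Beginning with the level on the other basis set, set against B3LYP-D3(BJ)/def2-SVP, B3LYP/6-31G(d)//B3LYP-D3(BJ)/def2-SVP raises the barrier, counted from the reactant at its lowest located minimum, by 5.1 kcal/mol (this shift includes the effect of dropping the dispersion correction); both barriers are in electronic energy in the gas phase. Turning to a second functional on the basis set of the geometry's own level, set against B3LYP-D3(BJ)/def2-SVP, PBE0-D3(BJ)/def2-SVP//B3LYP-D3(BJ)/def2-SVP lowers the barrier, counted from the reactant at its lowest located minimum, by 1.8 kcal/mol; both barriers are in electronic energy in the gas phase. With a third functional on that basis set, set against B3LYP-D3(BJ)/def2-SVP, ωB97X-D/def2-SVP//B3LYP-D3(BJ)/def2-SVP raises the barrier, counted from the reactant at its lowest located minimum, by 1.5 kcal/mol; both barriers are in electronic energy in the gas phase.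

And the barriers themselves, in the same order of levels? With the saddle point and the minima on both sides kept as optimised at B3LYP-D3(BJ)/def2-SVP, the barrier in electronic energy above the reactant at its lowest located minimum in the gas phase comes to 28.4 kcal/mol at B3LYP-D3(BJ)/def2-SVP, 33.5 kcal/mol at B3LYP/6-31G(d), 26.6 kcal/mol at PBE0-D3(BJ)/def2-SVP and 29.9 kcal/mol at ωB97X-D/def2-SVP.

The product end of the step remains to be placed, again level by level. For the step as drawn, the calculation yields a 4.9 kcal/mol reaction energy at B3LYP-D3(BJ)/def2-SVP in the gas phase, in electronic energy, between the reactant and the product, each at its lowest located minimum. The level on the other basis set brings a 10.7 kcal/mol reaction energy at B3LYP/6-31G(d)//B3LYP-D3(BJ)/def2-SVP in the gas phase, in electronic energy, between the reactant and the product, each at its lowest located minimum. The second functional comes to a 4.7 kcal/mol reaction energy at PBE0-D3(BJ)/def2-SVP//B3LYP-D3(BJ)/def2-SVP in the gas phase, in electronic energy, between the reactant and the product, each at its lowest located minimum. The third closes the series with a 5.2 kcal/mol reaction energy at ωB97X-D/def2-SVP//B3LYP-D3(BJ)/def2-SVP in the gas phase, in electronic energy, between the reactant and the product, each at its lowest located minimum.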